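`N#CC[C:6]#[N+:5][S-:3].C[C:9](c1cccnc1)=[CH2:4]>>C[C@:9]1(c2cccnc2)[C:6](CC#N)=[N:5][S:3][CH2:4]1`

`FC(F)(F)[C:6]#[N+:5][S-:3].C[C:9](c1cccnc1)=[CH2:4]>>C[C@:9]1(c2cccnc2)[C:6](C(F)(F)F)=[N:5][S:3][CH2:4]1`

The pair shown is made of two reactions of a single class: from left to right as drawn, a 1,3-dipolar cycloaddition of a nitrile sulfide to an alkene each time.

The single change between the two reactions is the group on C6: a cyanomethyl group in the cyanomethyl member, a trifluoromethyl group in the trifluoromethyl member. The left-hand side of each reaction has two separate molecules. One is the nitrile sulfide, a chain of C6, N5 and S3, with C6 triple-bonded to N5, a formal positive charge on N5 and a formal negative charge on S3. The other is an alkene, with C9 double-bonded to the methylene end C4, and with a methyl group and a pyridine ring on C9. The right-hand side of each reaction is one molecule with a five-membered ring of C9, C6, N5, S3 and C4, and it carries no formal charges. Two bonds form: C6-C9 and S3-C4. C9-C4 drops to a single bond. C6-N5 is drawn triple on the left-hand side and double on the right-hand side. No bond drawn on the left-hand side is gone. The changed group stands directly on C6 on each side, an atom whose bonds change. On the left-hand side C6 is the carbon end of the nitrile sulfide; on the right-hand side it is the ring carbon bonded to C9 and N5. In the cyanomethyl member C6 carries a methylene carbon, and that carbon carries the cyano group; in the trifluoromethyl member C6 carries a carbon with three fluorines.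

Either member's reaction energy is a difference between the separate, relaxed molecules of the two sides: right-hand side less left-hand side; lower means more negative or less positive, and a lower member is named only where the two differ by more than 1.0 kcal/mol; the reaction energies compared are electronic ones, for the gas phase; at neither level is a structure relaxed again: reactants and products stand as optimised at B3LYP-D3(BJ)/def2-SVP.

For the reaction energy at B3LYP/def2-SVP the calculation returns -34.9 kcal/mol for the cyanomethyl member and -38.7 kcal/mol for the trifluoromethyl member; the difference comes to 3.8 kcal/mol, and the lower value belongs to the trifluoromethyl member.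

The reaction energies at B3LYP-D3(BJ)/def2-SVP are -46.9 kcal/mol (the cyanomethyl member) and -49.5 kcal/mol (the trifluoromethyl member); the two differ by 2.6 kcal/mol, with the trifluoromethyl member the lower.

The difference, the trifluoromethyl member's reaction energy less the cyanomethyl member's, is what a formal exchange would cost or give: the trifluoromethyl member's reaction forwards together with the cyanomethyl member's backwards.

The step from B3LYP/def2-SVP to B3LYP-D3(BJ)/def2-SVP changes the reaction energy of the cyanomethyl member by -12.0 kcal/mol and that of the trifluoromethyl member by -10.8 kcal/mol; the difference between the two changes by 1.2 kcal/mol, from -3.8 kcal/mol to -2.6 kcal/mol.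

For 1,131 pairs from 621 reactions of the class, one reaction energy shifts by 10.1 kcal/mol and a pair's difference by 0.9 kcal/mol (median sizes); in eight pairs out of ten the difference changes by 1.9 kcal/mol at most; for the 879 pairs that can be ranked at B3LYP/def2-SVP, the ranking at B3LYP-D3(BJ)/def2-SVP is the same in 792, reversed in 6 and too close to call in 81; that count includes this pair.

For a pair of the class that was not counted, carry the difference at B3LYP/def2-SVP over unchanged; eight times out of ten the difference at B3LYP-D3(BJ)/def2-SVP lies within 1.9 kcal/mol of that; the lower member stays the lower in 792 of 879 pairs that can be ranked; single reaction energies are shifted at least twice as much, 10.1 kcal/mol against 0.9 kcal/mol in the median; the accuracy of either level is not what these counts test.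

Carried over unchanged, this pair's difference would be off by 1.2 kcal/mol, within the 1.9 kcal/mol allowed; and the trifluoromethyl member keeps the lower reaction energy from B3LYP/def2-SVP to B3LYP-D3(BJ)/def2-SVP.

How often such an estimate holds was counted on some computed cases of the class; for further cases it may hold less often.

B3LYP-D3(BJ)/def2-SVP puts the reaction energies too high: on the same geometries ωB97M-V/def2-TZVP gives -55.6 kcal/mol for the cyanomethyl member and -59.2 kcal/mol for the trifluoromethyl member.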